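A forecaster working blind could see the structures, the bonds that change and the question put, and could see no number of the calculation. The step as drawn is `C[c:7]1[n:5][n:6](-c2cccc(-c3ccco3)c2)[c:1](=O)[o:2]1>>C[C:7]#[N+:5][N-:6]c1cccc(-c2ccco2)c1.O=[C:1]=[O:2]`. As drawn, from left to right, this step is a loss of carbon dioxide from a 1,3,4-oxadiazol-2(3H)-one to a nitrile imine. The ring on the left has five members. It holds C7, N5, N6, C1 and O2. C7 bears the methyl group, N6 bears a phenyl ring with a furyl group on it, and C1 bears the exocyclic carbonyl oxygen. Two bonds break, C7-O2 and N6-C1. On the right C7 is triply bonded to N5, N5 has a positive and N6 a negative formal charge, and C1 and O2 stand in carbon dioxide.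

The forecaster reasoned that the nitrile imine was a high-energy species. It concluded that the products should lie above the reactant in electronic energy. From this it expected both breaking bonds to be stretched at the transition state and that transition state to lie late along the path. The forecaster argued that the methyl group on C7 and the developing triple bond to N5 would assist the cleavage of C7-O2. That bond was expected to be the more stretched of the two. The forecaster thought that N6-C1 would keep partial double-bond character through donation from the nitrogen lone pair into the carbonyl. The aryl group on N6 should weaken that donation somewhat, yet the forecaster judged that N6-C1 would remain the shorter bond at the transition state. For the height of the barrier, the forecaster reasoned from other thermal steps that release carbon dioxide without a catalyst.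

Unless something else is named, an energy here is an electronic energy at PBE0-D3(BJ)/def2-SVP on geometries from B3LYP-D3(BJ)/def2-SVP in the gas phase, and a barrier is counted from the minimum at the reactant end of the path. For the step as a whole, the calculation gives a reaction energy in electronic energy between the minima at the two ends of the path at PBE0-D3(BJ)/def2-SVP//B3LYP-D3(BJ)/def2-SVP in the gas phase that comes to 46.3 kcal/mol. The saddle point of the path, with a single imaginary frequency of 343i cm-1, defines a 60.0 kcal/mol barrier in electronic energy above the minimum at the reactant end of the path at PBE0-D3(BJ)/def2-SVP//B3LYP-D3(BJ)/def2-SVP in the gas phase. The blind forecast of 40.0 kcal/mol for the barrier in electronic energy above the minimum at the reactant end of the path at PBE0-D3(BJ)/def2-SVP//B3LYP-D3(BJ)/def2-SVP in the gas phase came out 20.0 kcal/mol too low.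

The geometry comes next. The two breaking bonds begin with C7-O2 measuring 1.36 Å at the reactant end of the path and N6-C1 measuring 1.38 Å. The optimised structure of the saddle point has C7-O2 measuring 2.31 Å at the transition state. The forecast of 2.05 Å for C7-O2 came out 0.26 Å too short. The other breaking bond appears in the same structure with N6-C1 measuring 1.76 Å. The forecast of 1.85 Å for N6-C1 came out 0.09 Å too long, which counts as a hit.

By bond order is meant the Wiberg bond order in the IAO basis, by charge the IAO charge, at B3LYP-D3(BJ)/def2-SVP. In these terms the breaking bonds stand at a C7-O2 bond order of 0.14 at the transition state and an N6-C1 bond order of 0.54. Elsewhere in the ring, the structure shows a C7-N5 bond order of 2.24, a C1-O2 bond order of 1.61 and an N5-N6 bond order of 1.24. Atom by atom, O2 passes from a charge of -0.30 e on O2 at the reactant end of the path to a charge of -0.49 e on O2 at the transition state. Over the same stretch of path, N6 moves from a charge of -0.05 e on N6 at the reactant end of the path to a charge of -0.15 e on N6 at the transition state. C7 carries a charge of 0.32 e on C7 at the reactant end of the path and then a charge of 0.24 e on C7 at the transition state. For C1 the pair is a charge of 0.54 e on C1 at the reactant end of the path and a charge of 0.59 e on C1 at the transition state.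

How far have the breaking bonds come? C7-O2 has covered 87% of the way to its product bond order, and N6-C1 has covered 53% of the way to its product bond order. C7-O2 is further along than N6-C1 at the transition state. Of the stretching of the two breaking bonds in the imaginary mode, C7-O2 makes up 64%. Along the path the bonds change in one stage. The two breaking bonds have made 70% of their change in bond order on average at the transition state. The blind forecast that the transition state would be late holds: the transition state is late.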